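For `[CH3:6][OH:9].C1CC1[CH:8]=[O:7]>>[CH2:6]=[O:9].C1CC1[CH2:8][OH:7]`, with H6-C8 and H9-O7 to be made and H6-C6 and O9-H9 to be broken, how far does the barrier depend on the kind of calculation, and what should I allow for on a next step of this sort?

As drawn, from left to right, this step is an uncatalysed transfer of two hydrogens from an alcohol to a carbonyl group.

Let us take the molecules one at a time, and then the bonds. The alcohol is methanol, `[CH3:6][OH:9]`. Its carbon is C6, which carries three hydrogens, and H6 is the one of them that takes part. Its hydroxyl oxygen is O9, and the hydrogen on that oxygen is H9. The carbonyl partner is cyclopropanecarbaldehyde, `C1CC1[CH:8]=[O:7]`. Its aldehyde carbon is C8, joined by a double bond to O7, and O7 carries no hydrogen here. Besides O7, C8 bears one hydrogen of its own and a three-membered carbon ring. That ring stands on C8 on both sides of the arrow, and its bonds are not among those that change.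

Now follow each hydrogen. H6-C6 breaks and H6-C8 forms, which takes H6 from carbon to carbon. O9-H9 breaks and H9-O7 forms, which takes H9 from oxygen to oxygen. C6-O9 rises to a double bond, and this gives formaldehyde, `[CH2:6]=[O:9]`, with C6 bearing its two other hydrogens. C8-O7 drops to a single bond, and this gives cyclopropylmethanol, `C1CC1[CH2:8][OH:7]`, with H6 new on C8 and a new hydroxyl group at O7. Every species on both sides is neutral as drawn.

Barriers from the separated molecules, in electronic energy, in the gas phase, on geometries optimised at B3LYP-D3(BJ)/def2-SVP.

This step's barrier reads 25.2 kcal/mol at B3LYP-D3(BJ)/def2-SVP and 29.3 kcal/mol at B3LYP-D3(BJ)/def2-TZVP, a move by +4.1 kcal/mol.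

The 123 steps of its class computed alike show +5.5 kcal/mol in the median for that change, eight of ten between +4.4 kcal/mol and +6.3 kcal/mol: this step lies under the lower end of that span.

In eight of ten or more of these steps the class's median, added to the barrier at B3LYP-D3(BJ)/def2-SVP, gave the barrier at B3LYP-D3(BJ)/def2-TZVP to within 1.1 kcal/mol: on a next step of the class computed alike allow for that much.

On this step itself 25.2 kcal/mol with the median added gives 30.7 kcal/mol, 1.4 kcal/mol from the 29.3 kcal/mol at B3LYP-D3(BJ)/def2-TZVP: outside that allowance; without the median added the miss is 4.1 kcal/mol; this step is itself among the 123 steps counted.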